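How far along its path does the saddle point of this step lie, and where does that stand among the other steps of its kind?

Start at the reactant end of the path, before any bond has started to change, with the reaction as drawn: `CC(=O)[O:6][C@:5]1(C)[N:1]=[N:8]1>>CC(=O)[O:6][C:5]C.[N:1]#[N:8]`. As drawn, from left to right, this step is a loss of dinitrogen from a diazirine to a carbene.

Take the reactant atom by atom, and go slowly. The molecule `CC(=O)[O:6][C:5]1(C)[N:1]=[N:8]1` holds a three-membered ring made of C5, N1 and N8. N1 and N8 are joined to each other by a double bond, and each of them is joined to C5 by a single bond. Neither nitrogen carries a substituent. C5 is the one carbon in the ring, and it has four neighbours: N1, N8, the carbon of a methyl group, and O6. O6 is the oxygen of an acetoxy group. Beyond O6 comes the carbonyl carbon, which bears the carbonyl oxygen and a second methyl group. The reacting atoms are therefore C5, N1 and N8, and directly on C5 stand the methyl group and the acetoxy group through O6.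

Now read across the arrow. One molecule stands on the left and two stand on the right, and the ring is gone. One product is `[N:1]#[N:8]`, in which N1 and N8 are bonded to each other and to nothing else. The other is `C[C:5][O:6]C(C)=O`, in which C5 holds two bonds, one to the methyl carbon and one to O6. This C5 is the carbene carbon.

Now count what changes in the drawing. C5-N1 breaks. C5-N8 breaks. N1-N8 rises to a triple bond. Both breaking bonds meet at C5, the carbon that bears the two groups. O6 is drawn bonded to C5 by a single bond on both sides of the arrow, and the acetyl part beyond O6 is drawn the same on both sides. The calculation traced the path from the saddle point down to both ends, and the two bonds to watch along it are C5-N1 and C5-N8.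

Counted from the minimum at the reactant end of the path, the energies are electronic, at B3LYP-D3(BJ)/def2-SVP in the gas phase; how far a bond has come is measured by the share made of its change in Wiberg bond order from end to end of the path. 34.5 kcal/mol up to the saddle point, +12.0 kcal/mol from end to end of the path. The saddle point has C5-N1 at 2.06 Å (bond order 0.50) and C5-N8 at 1.76 Å (bond order 0.63). 41%: so far, on the mean, the two breaking bonds have come at the saddle point; over 54 steps of the class, computed alike, the median is 37%, and the middle eight tenths run from 31% to 42%: this step lies at the upper edge of that span, within a point of its end. These steps split at their median reaction energy, +2.2 kcal/mol: the half with the lower reaction energies has its saddle points at a median of 35%, the other half at 41%: in this class the bonds have come less far at the saddle points of the steps with the lower reaction energies; this step is of the half with the higher reaction energies. Three classes computed alike, in the order of their median reaction energies, each with that median and with the median of how far the bonds have come at its saddle points: 58 steps of the kind a 1,3-dipolar cycloaddition of an azomethine imine to an alkyne: -58.4 kcal/mol, 24%; 1,479 steps of the kind a 1,3-dipolar cycloaddition of a nitrile oxide to an alkene: -34.6 kcal/mol, 26%; this step's own class, 54 steps: +2.2 kcal/mol, 37%. Eight of ten or more of the steps of this step's class keep within 6 points of its median; allow for as much on a next step of the class; less far the lower that next step's reaction energy. At the more reliable ωB97M-V/def2-TZVP the median reaction energy for this step's class would be about -3 kcal/mol in place of +2.2 kcal/mol, so over half of the steps counted for it are downhill, not uphill. At ωB97M-V/def2-TZVP the median reaction energy for the 1,3-dipolar cycloaddition of a nitrile oxide to an alkene would be about -45 kcal/mol in place of -34.6 kcal/mol.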